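What sits on the reacting atoms in the drawing `COC(=O)C[C:5]1=[C:8](C(F)(F)F)[N:4](C)[C:2](=[O:9])[C:1]1=O>>COC(=O)C[C:5](/[C:8](C(F)(F)F)=[N:4]/C)=[C:1]=O.[C-:2]#[O+:9]`? A trifluoromethyl group stands on C8, a methyl group stands on N4, and C5 carries a methylene group that links it to a methyl ester.

The step drawn here, read from left to right, is a loss of carbon monoxide from a pyrrole-2,3-dione to an imidoylketene.

What is the molecule on the left? `COC(=O)C[C:5]1=[C:8](C(F)(F)F)[N:4](C)[C:2](=[O:9])[C:1]1=O` holds a ring of five atoms. Going round it, C1 is joined to C5, C5 to C8, C8 to N4, N4 to C2, and C2 back to C1. C5 and C8 share the one carbon-carbon double bond of the ring. C1 and C2 are neighbouring carbonyl carbons: O9 is the oxygen on C2, and the oxygen on C1 carries no label.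

What stands on the right? There are two molecules. `C/[N:4]=[C:8](/[C:5](=[C:1]=O)CC(=O)OC)C(F)(F)F` is an open chain in which C5 bears the ketene carbon C1 and the imine carbon C8. `[C-:2]#[O+:9]` is carbon monoxide, made of C2 and O9, drawn with a triple bond, a formal negative charge on C2 and a formal positive charge on O9.

Which bonds are gone, and which are new? N4-C2 and C2-C1 break, and these are the two ring bonds of C2. Neither product holds a bond between atoms that were unbonded on the left. N4-C8 rises to a double bond. C1-C5 rises to a double bond. C5-C8 drops to a single bond.

By reaction energy is meant the difference between the separate, relaxed molecules of the two sides; all energies are electronic energies in the gas phase; both levels are run on one set of geometries, from B3LYP-D3(BJ)/def2-SVP.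

The reaction energy of this step is 40.8 kcal/mol at B3LYP-D3(BJ)/def2-SVP, 31.0 kcal/mol at B3LYP-D3(BJ)/def2-TZVP; that is a shift of -9.8 kcal/mol.

For this class (226 counted steps), the median shift is -9.1 kcal/mol and eight of ten fall between -9.6 kcal/mol and -8.5 kcal/mol; this step is among those counted and lies under that span.

With a further step of this class in hand, take 9.1 kcal/mol off the value at B3LYP-D3(BJ)/def2-SVP, and the result estimates that step's reaction energy at B3LYP-D3(BJ)/def2-TZVP, usually to within 0.6 kcal/mol (how far that span reaches from its median); it is the shift's spread that the margin measures: how near either level comes to the true value is another matter.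

Applied to this step, the rule turns 40.8 kcal/mol into 31.7 kcal/mol (less 9.1 kcal/mol), against 31.0 kcal/mol at B3LYP-D3(BJ)/def2-TZVP; the two values lie 0.7 kcal/mol apart, outside the margin.

How often such an estimate holds was counted on some computed cases of the class; for further cases it may hold less often.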